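`C/[CH:3]=[C:6](\C)[C:4](O)(O)[OH:2]`

The bond to make is C3-O2 and the bond to break is C4-O2, in the reaction `C/[CH:3]=[C:6](\C)[C:4](O)(O)[OH:2]>>C[CH:3]([OH:2])[C:6](C)=[C:4](O)O`. What changes in this step is this: a carbon-oxygen bond forms, a carbon-oxygen bond breaks, a carbon-carbon single bond becomes a double bond and a carbon-carbon double bond becomes a single bond; the class of this step holds steps that start from one molecule, taken from two public data sets and computed anew, that share one pattern of such changes with it. Membership goes by the changing bonds and by which of them share an atom, not by what else the molecule bears; the largest member has 10 non-hydrogen atoms.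

What is the starting molecule? It is an alkene with no ring as drawn, with a double bond between C3 and C6 and with C4 joined to C6 by a single bond. C3 bears a methyl group and one hydrogen. C6 bears a second methyl group. C4 bears three hydroxyl groups, and the oxygen of one of them is O2.

Where does O2 end up? It keeps its hydrogen and passes from C4 to C3, two carbons that are both joined to C6. Between them, C3-C6 drops to a single bond and C4-C6 rises to a double bond.

What do the reacting atoms form at the saddle point? There, O2, C3, C6 and C4 form a ring of four atoms.

What is new in the product `C[C:6](=[C:4](O)O)[CH:3](C)[OH:2]`? C3 now bears a hydroxyl group beside its methyl group and its hydrogen. C4 now bears two hydroxyl groups and is the end of a new double bond to C6.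

Counted from the minimum at the reactant end of the path: electronic energies, gas phase, geometries from B3LYP-D3(BJ)/def2-SVP throughout. 65.3 kcal/mol at B3LYP/def2-SVP, 64.3 kcal/mol at B3LYP-D3(BJ)/def2-SVP: this step's barrier moves by -1.0 kcal/mol between the two. Its class, 302 steps computed alike, has a median of -0.4 kcal/mol for that change, with eight of ten from -1.1 kcal/mol to +0.2 kcal/mol: this step lies inside that span. A small median move, -0.4 kcal/mol: the allowance is what to mind; for a next step of this class computed alike, add the class's median to its barrier at B3LYP/def2-SVP and allow 0.7 kcal/mol either way for the barrier at B3LYP-D3(BJ)/def2-SVP: the sum lay that near in eight of ten or more of the steps counted. With nothing added this step's barriers at B3LYP/def2-SVP and at B3LYP-D3(BJ)/def2-SVP lie 1.0 kcal/mol apart; with the median added the sum reads 64.9 kcal/mol and misses by 0.6 kcal/mol: within the allowance. This step belongs to the 302 steps counted.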